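The methoxycarbonyl member, then the methyl member, as drawn: `COC(=O)[CH:1]=[N+:6]=[N-:7].C[C:8](C)=[CH2:5]>>COC(=O)[C@H:1]1[N:6]=[N:7][C:8](C)(C)[CH2:5]1` and `C[CH:1]=[N+:6]=[N-:7].C[C:8](C)=[CH2:5]>>C[C@H:1]1[N:6]=[N:7][C:8](C)(C)[CH2:5]1`.

Taken from left to right as drawn, the one reaction is a 1,3-dipolar cycloaddition of a diazo compound to an alkene and so is the other.

What stays the same in both: the alkene, with its double bond C5-C8, C5 a methylene end and C8 carrying two methyl groups, and the diazo chain of C1, N6 and N7, drawn with a formal positive charge on N6 and a formal negative charge on N7. Each left-hand side holds two separate molecules. Each right-hand side holds one, a five-membered ring running C1, N6, N7, C8, C5 and back to C1. New on the right in both members: the bonds C1-C5 and N7-C8. C1-N6 drops to a single bond, and C5-C8 drops to a single bond. The formal charges on N6 and N7 are gone.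

The one changed group sits on C1: a methoxycarbonyl group in the methoxycarbonyl member, bonded through its carbonyl carbon, and a methyl group in the methyl member. That puts it directly on an atom whose bonds change, on both sides. On the left, its carbon is the one double-bonded to N6. On the right, it is the ring carbon between N6 and C5, and the new bond N7-C8 lies opposite it in the ring.

At neither level is a structure relaxed again: reactants and products stand as optimised at B3LYP-D3(BJ)/def2-SVP; for both members the reaction energy is taken between the separate, relaxed molecules of the two sides, right-hand side less left-hand side; what is compared throughout is the electronic reaction energy in the gas phase; which member has the lower, that is the more negative, reaction energy is said only for differences above 1.0 kcal/mol.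

At B3LYP/def2-SVP, -21.3 kcal/mol is computed as the reaction energy of the methoxycarbonyl member, -29.5 kcal/mol as that of the methyl member; the two differ by 8.2 kcal/mol, with the methyl member the lower.

The methoxycarbonyl member has a reaction energy of -28.5 kcal/mol at B3LYP-D3(BJ)/def2-SVP, the methyl member one of -36.0 kcal/mol: the methyl member is lower in reaction energy by 7.5 kcal/mol.

The methyl member's reaction energy less the methoxycarbonyl member's equals the energy of an exchange on paper, in which the methyl member's reaction runs forwards and the methoxycarbonyl member's backwards.

On going from B3LYP/def2-SVP to B3LYP-D3(BJ)/def2-SVP the reaction energy of the methoxycarbonyl member shifts by -7.2 kcal/mol, the one of the methyl member by -6.5 kcal/mol: the difference goes from -8.2 kcal/mol to -7.5 kcal/mol, a change of 0.7 kcal/mol.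

For this class the count runs over 132 pairs, which draw on 150 reactions: a pair's difference changes by a median of 0.5 kcal/mol, against 6.6 kcal/mol for a reaction energy alone, both as sizes; in eight pairs out of ten the change is 1.1 kcal/mol or less; 91 pairs can be ranked at B3LYP/def2-SVP, and at B3LYP-D3(BJ)/def2-SVP the ranking is unchanged in 80, reversed in none and lost, as too close, in 11; this pair was itself counted.

For a pair of the class that was not counted, carry the difference at B3LYP/def2-SVP over unchanged; eight times out of ten the difference at B3LYP-D3(BJ)/def2-SVP lies within 1.1 kcal/mol of that; of the 91 ranked pairs the ranking survives in 80; single reaction energies are shifted at least twice as much, 6.6 kcal/mol against 0.5 kcal/mol in the median; whether either level is right in itself, these counts do not say.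

In this pair the difference changes by 0.7 kcal/mol, within the rule's 1.1 kcal/mol; and the methyl member keeps the lower reaction energy from B3LYP/def2-SVP to B3LYP-D3(BJ)/def2-SVP.

How often such an estimate holds was counted on some computed cases of the class; for further cases it may hold less often.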